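The 3-chlorophenyl member: `C[N+:8]([B-:1](F)(F)[CH2:7][C:3](c1cccc(Cl)c1)=[CH2:4])=[CH2:2]>>C[N:8]([B:1](F)F)[CH2:2][CH2:4][C:3](c1cccc(Cl)c1)=[CH2:7]`

The 3-cyanophenyl member: `C[N+:8]([B-:1](F)(F)[CH2:7][C:3](c1cccc(C#N)c1)=[CH2:4])=[CH2:2]>>C[N:8]([B:1](F)F)[CH2:2][CH2:4][C:3](c1cccc(C#N)c1)=[CH2:7]`

The two reactions drawn here belong to one class: read from left to right, each is a transfer of the allyl group from boron to the imine carbon within the adduct of an allylborane with an imine, over a ring of six, giving an aminoborane.

One swap separates the two: the chlorine on the aryl ring of the 3-chlorophenyl member is a cyano group in the 3-cyanophenyl member. Everything else in the drawings is identical, so the atom labels carry over and one description covers both.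

Reactant first. B1 carries two fluorines and a formal negative charge, and it is bonded to N8 and to the methylene carbon C7. N8 carries the formal positive charge, a methyl group and a double bond to the methylene carbon C2. C7 leads on to C3, which bears the aryl ring and is double-bonded to the terminal methylene carbon C4.

Now the bonds, same in both members: C4-C2 forms and C7-B1 breaks. N8-C2 drops to a single bond, C4-C3 drops to a single bond, and C3-C7 rises to a double bond.

Where the swap sits: the aryl ring hangs on C3, which is next to C4 and C7, the two allyl ends that gain and lose a bond. The chlorine or cyano group is further off, at the meta position of that ring, two ring bonds from the ring carbon attached to C3.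

Products: neutral aminoboranes. N8 now holds the methyl group, a difluoroboryl group (B1) and C2, and the chain runs from C2 through C4 to C3, which bears the aryl ring and the new terminal methylene C7.

Each structure is optimised at B3LYP-D3(BJ)/def2-SVP, and the harmonic frequencies are computed on it at the same level; no lower barrier is named where the two lie within 1.0 kcal/mol; the level and the medium stay the same throughout: B3LYP-D3(BJ)/def2-SVP, in the gas phase; the zero of both barriers is the reactant at its lowest located minimum; 298.15 K and 1 atm, ideal gas, are the conditions of the free energies.

The 3-chlorophenyl member's barrier stands at 12.5 kcal/mol and the 3-cyanophenyl member's at 13.6 kcal/mol in electronic energy: the two lie 1.1 kcal/mol apart, and the 3-chlorophenyl member has the lower barrier.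

The 3-chlorophenyl member comes to a barrier of 14.1 kcal/mol in free energy, the 3-cyanophenyl member to one of 14.8 kcal/mol: 0.7 kcal/mol apart, and so too close to call.

With the change of the kind of energy the 3-chlorophenyl member's barrier moves by +1.6 kcal/mol and the 3-cyanophenyl member's by +1.2 kcal/mol; with its sign, as the 3-cyanophenyl member's barrier less the 3-chlorophenyl member's, the gap reads +1.1 kcal/mol and then +0.7 kcal/mol: a move of 0.4 kcal/mol.

Among 182 counted pairs that 134 reactions of the class form, 1.6 kcal/mol is the median size of a barrier's move and 0.3 kcal/mol that of a gap's; eight of ten gaps move by 0.6 kcal/mol or less; taken over the 117 pairs whose gap is called in electronic energy: the same order in free energy in 106, the other order in none, too close to call in 11; the class's count takes in this pair too.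

As for a further pair of this class, the gap in free energy is estimated as the gap in electronic energy, plus or minus 0.6 kcal/mol in eight cases of ten; a single barrier is another matter: its median move, 1.6 kcal/mol, is at least twice the gap's, 0.3 kcal/mol; the 0.6 kcal/mol comes from the spread of the gaps' moves and says nothing of the error of the harmonic treatment.

The gap of this pair moves by 0.4 kcal/mol, which lies within the 0.6 kcal/mol that covers eight cases of ten; the pair's order, called in electronic energy, comes too close to call in free energy.

How often such an estimate holds was counted on some computed cases of the class; for further cases it may hold less often.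

The members are compared by their boat transition states, and the chair ones are left out.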